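The ring of atoms in which the bonds change is closed on the right of `[N-:1]=[N+:6]=[O:5].CNC(=O)[CH:7]=[CH2:8]>>CNC(=O)[C@@H:7]1[O:5][N:6]=[N:1][CH2:8]1`: five atoms, O5, N6, N1, C8 and C7. As drawn, from left to right, this step is a 1,3-dipolar cycloaddition of nitrous oxide to an alkene. Two molecules stand on the left. Nitrous oxide is a chain of three atoms: N1 at one end with the formal negative charge, N6 in the middle with the formal positive charge, and O5 at the other end. The alkene has its double bond between C7 and C8; C7 carries a hydrogen and the methylamide group, joined through its carbonyl carbon, and C8 is a methylene end. One molecule stands on the right, a neutral ring with the methylamide group on C7. Two bonds form: O5-C7 joins the oxygen end of the chain to the amide-bearing carbon, and N1-C8 joins the nitrogen end to the methylene end. O5-N6 drops to a single bond, and C7-C8 drops to a single bond. The formal charges on N1 and N6 are gone on the right. C7 is a stereocentre in the product, drawn with one configuration. Both reaction energies are taken between the separate, relaxed molecules of the two sides, the reactant side's energy being taken off the product side's; geometries, harmonic frequencies and energies are all computed at B3LYP-D3(BJ)/def2-SVP in the gas phase; in this class two molecules become one. The correction of this step is +3.2 kcal/mol: its reaction energy is -9.7 kcal/mol in electronic energy and -6.5 kcal/mol with zero-point energy. Every vibration keeps some energy even at absolute zero, its zero-point energy; one molecule made from two has more vibrations than the two had together. Whatever the class, over 22,029 computed steps in which two molecules become one, the largest with 28 non-hydrogen atoms, +4.5 kcal/mol is the median correction, and from +3.4 kcal/mol to +5.6 kcal/mol lie four in five; for a step whose class is not counted, that gives: electronic reaction energy plus 4.5 kcal/mol, margin 1.1 kcal/mol. That margin comes from the classes counted, most of them cycloadditions, and holds less often outside them. Within the class, over 152 counted steps, the correction has its median at +3.0 kcal/mol; +2.5 kcal/mol to +3.4 kcal/mol holds four of five; this step's own correction lies inside that range. With the class known, add 3.0 kcal/mol to a further step's electronic reaction energy to get the one with zero-point energy, with a margin of 0.5 kcal/mol (how far that range reaches from its median); the two margins come from how far the corrections scatter; the error of the level itself is in neither. For this step the count of molecules alone leads to -5.2 kcal/mol, the calculation to -6.5 kcal/mol: a gap of 1.3 kcal/mol, outside the count's margin of 1.1 kcal/mol. By the class's median, -9.7 kcal/mol plus 3.0 kcal/mol, the estimate for this step is -6.7 kcal/mol: a gap of 0.2 kcal/mol to the computed -6.5 kcal/mol, inside the class's margin of 0.5 kcal/mol; of the two the class's rule lands nearer.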